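`COc1ccc([N:3]=[N+:9]=[N-:7])cc1.C/[CH:1]=[CH:4]/C=O>>COc1ccc([N:3]2[N:9]=[N:7][C@@H:4](C=O)[C@@H:1]2C)cc1`

`C[Si](C)(C)[N:3]=[N+:9]=[N-:7].C/[CH:1]=[CH:4]/C=O>>C[Si](C)(C)[N:3]1[N:9]=[N:7][C@H:4](C=O)[C@H:1]1C`

Taken from left to right as drawn, the one reaction is a 1,3-dipolar cycloaddition of an azide to an alkene and so is the other.

Both reactions have the same alkene on the left-hand side, `C/[CH:1]=[CH:4]/C=O`, in which C1 carries a methyl group and C4 an aldehyde group. Its partner on that side is an azide, a chain of three nitrogen atoms with N9 in the middle, a positive formal charge on N9 and a negative one on N7. The azide is `COc1ccc([N:3]=[N+:9]=[N-:7])cc1` in the 4-methoxyphenyl member and `C[Si](C)(C)[N:3]=[N+:9]=[N-:7]` in the trimethylsilyl member. The right-hand side holds one molecule, `COc1ccc([N:3]2[N:9]=[N:7][C@@H:4](C=O)[C@@H:1]2C)cc1` in the 4-methoxyphenyl member and `C[C@@H:1]1[C@@H:4](C=O)[N:7]=[N:9][N:3]1[Si](C)(C)C` in the trimethylsilyl member: a ring of five atoms, running N3, N9, N7, C4, C1 and back to N3. Two bonds are new there: N3-C1 and N7-C4. No drawn bond between two atoms is gone. C1-C4 drops to a single bond, N3-N9 drops to a single bond, and the formal charges on N9 and N7 are gone. The one group that is changed is the group on N3. On both sides it is bonded directly to N3, an atom whose bonds change. In the 4-methoxyphenyl member, N3 is attached to a carbon atom of a benzene ring, with the methoxy group further off, at the opposite position of that ring. In the trimethylsilyl member, N3 is attached to a silicon atom bearing three methyl groups.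

The four reaction energies are electronic energies, computed for the gas phase; for both members the reaction energy is taken between the separate, relaxed molecules of the two sides, right-hand side less left-hand side; the four numbers rest on the structures optimised at B3LYP-D3(BJ)/def2-SVP; lower means more negative or less positive, and a lower member is named only where the two differ by more than 1.0 kcal/mol. At M06-2X/def2-TZVP, -22.6 kcal/mol is computed as the reaction energy of the 4-methoxyphenyl member, -16.9 kcal/mol as that of the trimethylsilyl member; the two differ by 5.7 kcal/mol, with the 4-methoxyphenyl member the lower. Taken at ωB97M-V/def2-TZVP, the reaction energy is -26.2 kcal/mol in the 4-methoxyphenyl member's case and -20.6 kcal/mol in the trimethylsilyl member's; the difference comes to 5.6 kcal/mol, and the lower value belongs to the 4-methoxyphenyl member. The difference, the trimethylsilyl member's reaction energy less the 4-methoxyphenyl member's, is what a formal exchange would cost or give: the trimethylsilyl member's reaction forwards together with the 4-methoxyphenyl member's backwards. On going from M06-2X/def2-TZVP to ωB97M-V/def2-TZVP the reaction energy of the 4-methoxyphenyl member shifts by -3.6 kcal/mol, the one of the trimethylsilyl member by -3.7 kcal/mol; the difference between the two changes by 0.1 kcal/mol, from +5.7 kcal/mol to +5.6 kcal/mol. The count for this class covers 490 pairs built from 505 reactions: a reaction energy shifts by 3.4 kcal/mol in the median, a difference by 0.2 kcal/mol (sizes only); eight in ten differences change by 0.4 kcal/mol at most; ranking is possible at M06-2X/def2-TZVP for 333 pairs: at ωB97M-V/def2-TZVP the ranking comes out the same in 317, opposite in none, too close to call in 16; that count includes this pair. On a further pair from this class, take the difference at ωB97M-V/def2-TZVP to be its value at M06-2X/def2-TZVP: within 0.4 kcal/mol of that value eight times out of ten; the ranking is kept in 317 of 333 ranked pairs; the 0.2 kcal/mol of a difference compares with 3.4 kcal/mol for a reaction energy on its own: at least double; the accuracy of either level is not what these counts test. The rule, applied to this pair, misses by 0.1 kcal/mol, within the 0.4 kcal/mol allowed; and the 4-methoxyphenyl member keeps the lower reaction energy from M06-2X/def2-TZVP to ωB97M-V/def2-TZVP.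

How often such an estimate holds was counted on some computed cases of the class; for further cases it may hold less often.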